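`[H]/N=[C:3](\C[C:6](C)=[O:7])[NH:8]C`

How high is the barrier of this step, and how far is the barrier of a further step of its kind corrected?

The ring of four reacting atoms at the saddle point, N8, C3, O7 and C6, belongs to this reaction: `[H]/N=[C:3](\C[C:6](C)=[O:7])[NH:8]C>>[H]/N=[C:3]1\C[C@:6](C)([NH:8]C)[O:7]1`. Sorted by what happens to the bonds, this step stands with steps that start from one molecule, from two public data sets, recomputed at one level, in which likewise a carbon-nitrogen bond forms, a carbon-oxygen bond forms, a carbon-nitrogen bond breaks and a carbon-oxygen double bond becomes a single bond. The class takes in which changing bonds share an atom and leaves out all else in a structure; in size the members go up to 9 non-hydrogen atoms.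

The reactant is one open-chain molecule, an amidine with a ketone in its side chain. C3 is the amidine carbon: it has a double bond to a nitrogen bearing one hydrogen, a single bond to N8, and a bond to a methylene group. That methylene group links C3 to C6, the ketone carbon, which bears a methyl group and has a double bond to O7. N8 bears one hydrogen and a methyl group.

Four bonds change among the reacting atoms. N8-C3 breaks and N8-C6 forms. C3-O7 forms and C6-O7 drops to a single bond.

New in the product is a ring of four atoms: C3, the methylene carbon, C6 and O7. C3 now bears O7 where it bore N8, and C6 bears the methylamino group beside its methyl group, which makes C6 a stereocentre as drawn.

In this class one molecule passes through the saddle point; level, geometries and harmonic frequencies: B3LYP-D3(BJ)/def2-SVP, gas phase; both barriers count from the minimum at the reactant end of the path. Zero-point energy is what a molecule's vibrations keep at absolute zero; a barrier takes in its change from starting point to saddle point. A correction of -1.8 kcal/mol leads from this step's barrier of 81.0 kcal/mol in electronic energy to 79.2 kcal/mol with zero-point energy. Counted over 104 of the class's steps, the correction has a median of -1.8 kcal/mol; the middle four fifths reach from -3.2 kcal/mol to -0.8 kcal/mol; the step told here lies inside that range. Taking 1.8 kcal/mol off the electronic barrier of each of these steps gave the one with zero-point energy to within 1.4 kcal/mol in at least four cases in five: the margin to keep. Checked on this step itself: 79.2 kcal/mol from the rule, 79.2 kcal/mol from the calculation, a distance of 0.0 kcal/mol, inside the margin.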